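Question: how does the ring contraction `O=[C:4]1O[CH:1]=[CH:8][CH:3]1O>>O=[C:4]1O[CH:1]1/[CH:8]=[CH:3]/O` run along its path, where does its transition state lie, and how high is the barrier?

The reactant `O=[C:4]1O[CH:1]=[CH:8][CH:3]1O` is a five-membered ring. C4 is the carbonyl carbon; it is bonded to the carbonyl oxygen, to the ring oxygen and to C3. C3 carries a hydroxyl group and is joined to C8. C8 and C1 share the ring double bond, and C1 is bonded to the ring oxygen. In the product `O=[C:4]1O[CH:1]1/[CH:8]=[CH:3]/O`, C4, the ring oxygen and C1 make up a three-membered ring, and the hydroxyl group stands on a double bond outside it. Read off the drawings, C4-C1 forms and C3-C4 breaks. C3-C8 rises to a double bond, and C1-C8 drops to a single bond. The carbonyl carbon thus moves from one end of the chain C3, C8, C1 to the other, and the reacting atoms form a ring of four atoms at the transition state.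

The forecaster reasoned that exchanging the five-membered ring for a three-membered one should cost a great deal of energy. It reasoned that the transition state should therefore be late. The forecaster thought that the hydroxyl group and the neighbouring alkene would stabilise the fragment left at C3, and that the two oxygens on C4 would stabilise the departing acyl end. The forecaster concluded that the cleavage would come before the closure of the small ring. It reasoned that C4 would swing over to C1 only afterwards, so the path should run in two stages. The forecaster argued that the costly product and the awkward migration across a short chain should make the barrier high.

Two conventions come before the numbers. For the energies, the level is B3LYP-D3(BJ)/def2-SVP in the gas phase and the energies are given in electronic energy, unless something else is named; a barrier is counted from the minimum at the reactant end of the path. For the bonds, bond orders are Wiberg bond orders in the IAO basis.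

Start on the reactant side and look at the two bonds of C4 that change. 25% into the stretch of the path in which the bonds change, the electronic energy at B3LYP-D3(BJ)/def2-SVP in the gas phase stands at 32.6 kcal/mol above the minimum at the reactant end of the path; C4-C1 is 2.22 Å long (bond order 0.02), C3-C4 is 1.96 Å long (0.70). What to look at next is the top of the path and its location. The calculation gives a 76.5 kcal/mol barrier in electronic energy above the minimum at the reactant end of the path at B3LYP-D3(BJ)/def2-SVP in the gas phase. Beside it stands an 81.1 kcal/mol barrier in electronic energy above the minimum at the reactant end of the path at ωB97M-V/def2-TZVP//B3LYP-D3(BJ)/def2-SVP in the gas phase. As for the location, the transition state comes at 70% of the stretch of the path in which the bonds change. Concerning the height: the blind forecast of 58.0 kcal/mol for the barrier in electronic energy above the minimum at the reactant end of the path at B3LYP-D3(BJ)/def2-SVP in the gas phase came out 18.5 kcal/mol too low. On the character of the saddle point, the blind forecast that the transition state would be late does not hold: judged by how far the bond changes have come, the transition state is central.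

How far along does each of the two bonds reach its midpoint? In the calculation, C3-C4 is half changed at 57% of the stretch of the path in which the bonds change, and C4-C1 is half changed at 72% of that stretch. For the sequence of the two, the blind forecast that C3-C4 would change before C4-C1 along the path has the numbers leaning in its favour: they put C3-C4 ahead, though not by enough on every measure for a firm call. The forecast that the path would run in two stages does not hold: the path runs in one stage.

Finally, look at the same two bonds near the product end, where the three-membered ring is drawn. 97% into the stretch of the path in which the bonds change, the electronic energy at B3LYP-D3(BJ)/def2-SVP in the gas phase stands at 48.7 kcal/mol above the minimum at the reactant end of the path; C4-C1 is 1.63 Å long (bond order 0.83), C3-C4 is 2.55 Å long (0.03).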